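`Fc1ccc(-c2ccc[n:2]c2)cc1.C[C:9](=[O:7])[O:4][OH:6]`

Which of N2-O6, H6-O7, O6-H6 and O6-O4 have to be made, and which have to be broken, in `Fc1ccc(-c2ccc[n:2]c2)cc1.C[C:9](=[O:7])[O:4][OH:6]>>Fc1ccc(-c2ccc[n+:2]([O-:6])c2)cc1.C[C:9]([OH:7])=[O:4]`? The step drawn here, read from left to right, is an oxidation of a pyridine at nitrogen to its N-oxide by a peracid.

Start with the left side, where you have two molecules. One is `Fc1ccc(-c2ccc[n:2]c2)cc1`, a pyridine ring with N2 as its ring nitrogen and a para-fluorophenyl group at the ring position meta to N2. N2 carries no hydrogen and no formal charge. The other is the peracid, `C[C:9](=[O:7])[O:4][OH:6]`. Follow its chain from C9 through O4 and O6 to H6, and you find O7 as the carbonyl oxygen on C9.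

Now the right side, also two molecules. One is `[O-:6][n+:2]1cccc(-c2ccc(F)cc2)c1`, where N2 carries O6, with a formal plus charge on N2 and a formal minus charge on O6. The other is acetic acid, `C[C:9](=[O:4])[OH:7]`, where the former H6 stands on O7.

What is new on the product side? N2-O6 forms, and H6-O7 forms. What is gone? O6-H6 breaks, and O6-O4 breaks. You can count two bonds formed and two broken.

Which oxygen of the peracid ends up on the ring? It is O6, the one that carried H6 on the left. And what happens at C9, where no bond is made or lost? As drawn, C9-O7 drops to a single bond, and O4-C9 rises to a double bond. O7 is now the hydroxyl oxygen of the acid, and O4 is its carbonyl oxygen.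

The level is B3LYP-D3(BJ)/def2-SVP in the gas phase, for geometries and harmonic frequencies too; the class is one in which two molecules become two others; both reaction energies are differences between the separate, relaxed molecules of the two sides, product side less reactant side; 298.15 K, every species an ideal gas at 1 atm. A correction of +0.9 kcal/mol leads from this step's reaction energy of -25.6 kcal/mol in electronic energy to -24.7 kcal/mol in free energy. By itself the entropy term is +0.4 kcal/mol: no molecule is gained or lost, so little free motion is traded for vibration or back; zero-point energy and thermal enthalpy make up the other +0.5 kcal/mol of the correction. Over 2,071 computed steps of every class in which two molecules become two others (up to 23 non-hydrogen atoms), the corrections have their median at +1.9 kcal/mol; +0.1 kcal/mol to +3.7 kcal/mol holds four in five; for a similar step of a class not counted here: add 1.9 kcal/mol to its electronic reaction energy; margin 1.8 kcal/mol. A step run backwards has the opposite correction, though, so that estimate holds only for steps like those counted. The 58 steps counted for this class have their median correction at +1.0 kcal/mol, and four in five of the corrections lie between +0.8 kcal/mol and +1.7 kcal/mol; this step's own correction lies inside that range. With the class known, add 1.0 kcal/mol to a further step's electronic reaction energy to get the one in free energy, with a margin of 0.7 kcal/mol, that range's farthest reach from its median; what the margin covers is the correction's spread, not the error of a reaction energy. For this step the coarser estimate is -23.7 kcal/mol, the computed value -24.7 kcal/mol: 1.0 kcal/mol away, inside the coarser rule's margin of 1.8 kcal/mol. By the class's rule the estimate is -25.6 kcal/mol plus 1.0 kcal/mol, or -24.6 kcal/mol: a gap of 0.1 kcal/mol to the computed -24.7 kcal/mol, inside that rule's margin of 0.7 kcal/mol; the nearer estimate is the class's.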